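The bonds to be made and broken are named by the atom labels of this reaction: `CC(C)(C)O[C:4]1=[C:5](Cl)[CH2:1][S:2](=O)(=O)[CH2:9]1>>CC(C)(C)O[C:4]([C:5](Cl)=[CH2:1])=[CH2:9].O=[S:2]=O`. As drawn, from left to right, this step is a cheletropic loss of sulfur dioxide from a 3-sulfolene to a diene. Two bonds have to break, C1-S2 and C9-S2. No two atoms that stand apart in the reactant become bonded in the products, so the bonds to be made are bonds that gain order between carbons already joined.

The reactant, `CC(C)(C)O[C:4]1=[C:5](Cl)[CH2:1][S:2](=O)(=O)[CH2:9]1`, is a five-membered ring of four carbons and one sulfur. Read round the ring, S2 is joined to C1, C1 to C5, C5 to C4, C4 to C9, and C9 back to S2. S2 carries two oxygens, each by a double bond. The ring's one carbon-carbon double bond lies between C4 and C5. C4 bears a tert-butoxy group through its oxygen, and C5 bears a chlorine atom. C1 and C9 are methylene carbons, each with two hydrogens. The ring is unsymmetrical: C1 stands next to the carbon with the chlorine, and C9 stands next to the carbon with the ether oxygen.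

C1-S2 breaks and C9-S2 breaks, and S2 leaves with both of its oxygens as sulfur dioxide, `O=S=O`. C1-C5 rises to a double bond, C4-C9 rises to a double bond, and C5-C4 drops to a single bond. The chain of four carbons stays connected, as no carbon-carbon bond breaks. The tert-butoxy group and the chlorine atom are outside the list of bonds that change.

The product `[CH2:1]=[C:5](Cl)[C:4](=[CH2:9])OC(C)(C)C` is an open-chain diene: C5 and C4 keep the chlorine and the tert-butoxy group, and C1 and C9 are now terminal methylene carbons, each with a double bond to its neighbour.

B3LYP-D3(BJ)/def2-SVP, gas phase, for energies, geometries and harmonic frequencies alike; in this class one molecule passes through the saddle point, and both barriers count from the reactant at its lowest located minimum. Added here is the change in zero-point energy, the energy that a molecule's vibrations keep even at absolute zero. This reaction's barrier: 21.2 kcal/mol in electronic energy, 19.2 kcal/mol with zero-point energy; the correction is -2.0 kcal/mol. Over 488 counted reactions of the class: a median of -2.0 kcal/mol, -2.2 kcal/mol to -1.7 kcal/mol for four in five. Taking 2.0 kcal/mol off the electronic barrier of each of these reactions gave the one with zero-point energy to within 0.3 kcal/mol in at least four cases in five: the margin to keep. Here: 21.2 kcal/mol less 2.0 kcal/mol leaves 19.2 kcal/mol, against 19.2 kcal/mol computed: 0.0 kcal/mol apart, inside the margin. B3LYP-D3(BJ)/def2-SVP puts this step's electronic barrier too low: on the same geometries ωB97M-V/def2-TZVP gives 35.0 kcal/mol.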